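`C[N:2]([C:8](c1ccco1)=[O:9])[Si:7](C)(C)C`

The bonds to deal with are Si7-O9, which has to be made, and Si7-N2, which has to be broken, in this reaction: `C[N:2]([C:8](c1ccco1)=[O:9])[Si:7](C)(C)C>>C/[N:2]=[C:8](\c1ccco1)[O:9][Si:7](C)(C)C`. As drawn, from left to right, this step is a 1,3-shift of a silyl group from nitrogen to oxygen.

The reactant is a neutral amide of a furan carboxylic acid. N2 carries three substituents: a methyl group, the trimethylsilyl group through Si7, and the carbonyl carbon C8. Si7 carries three methyl groups besides N2. C8 is bonded to N2, to O9 and to a carbon of the furan ring, the ring carbon next to the ring oxygen. The furan is a five-membered ring of four carbons and one oxygen. O9 is a terminal oxygen, doubly bonded to C8 and bonded to nothing else. The chain to keep in mind is N2, C8, O9, with Si7 on one end of it in the reactant and on the other end in the product. Neither side has a formal charge.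

Besides the two silicon bonds, two bond orders change. N2-C8 rises to a double bond. C8-O9 drops to a single bond. The product is a neutral silyl imidate: O9 now bears Si7 and C8, and N2 bears the methyl group and the double bond to C8. It is drawn with the methyl group on N2 and O9 on opposite sides of that double bond. The furan ring and the three methyl groups on Si7 stand unchanged on both sides.

Counted from the reactant at its lowest located minimum: electronic energies, gas phase, geometries from B3LYP-D3(BJ)/def2-SVP throughout. 15.6 kcal/mol at M06-2X/def2-TZVP, 14.3 kcal/mol at ωB97M-V/def2-TZVP: this step's barrier moves by -1.3 kcal/mol between the two. Of its class 92 steps are computed alike: for them that move has a median of -1.3 kcal/mol, and eight of ten lie between -1.7 kcal/mol and -0.8 kcal/mol: this step lies inside that span. What to allow for on a next step of this class computed alike: 0.5 kcal/mol around the barrier at M06-2X/def2-TZVP with the class's median added, as in eight of ten or more of these steps. For this step too the sum came within the allowance: 14.3 kcal/mol, 0.0 kcal/mol from its barrier at ωB97M-V/def2-TZVP; with nothing added the two barriers lie 1.3 kcal/mol apart; this step is itself among the 92 steps counted.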